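Start with what you can read off the drawing, `C[C:2]1=[CH:6][C@H:4]([SiH3:1])[CH:9]=[CH:7]1>>C[C:2]1=[CH:7][C@@H:9]([SiH3:1])[CH:4]=[CH:6]1`: a silyl group, Si1, sits on C4, and C4 bears one hydrogen besides. As drawn, from left to right, this step is a [1,5]-sigmatropic shift of a silyl group around a cyclopentadiene ring.

What is the reactant, then? It is a ring of five carbons, C2, C6, C4, C9 and C7, and C4 is its one saturated carbon. Which atoms flank C4? On one side stands C6, on the other C9, and each of them bears one hydrogen. C6 is double-bonded to C2, and C2 carries the methyl group, the ring's other substituent. C9 is double-bonded to C7, which also bears one hydrogen and is tied back to C2 by a single bond. You therefore have two ring double bonds, C2-C6 and C9-C7, linked through C7-C2.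

Which bonds change? At silicon, Si1-C4 breaks and Si1-C9 forms, and C9 is the ring neighbour of C4. In the ring, C9-C7 drops to a single bond. C2-C6 drops to a single bond as well. C4-C6 rises to a double bond, and C7-C2 rises to a double bond.

What is new in the product? Its ring is still five-membered, with its double bonds now at C4-C6 and C7-C2. Its saturated carbon is C9, which bears the silyl group and one hydrogen, while C4 now bears one hydrogen alone. The methyl group stays on C2, and C7 now stands between C2 and the silyl-bearing carbon, the place C6 held in the reactant.

Counted from the reactant at its lowest located minimum: electronic energies, gas phase, geometries from B3LYP-D3(BJ)/def2-SVP throughout. This step's barrier reads 15.3 kcal/mol at B3LYP/def2-SVP and 14.9 kcal/mol at B3LYP-D3(BJ)/def2-SVP, a move by -0.4 kcal/mol. Eight of ten of the 212 steps of its class computed alike show a move between -1.1 kcal/mol and +0.4 kcal/mol, with a median of -0.4 kcal/mol: this step lies inside that span. Between B3LYP/def2-SVP and B3LYP-D3(BJ)/def2-SVP the class's median move is small, -0.4 kcal/mol: on a next step of this class computed alike it is the allowance that counts: 0.8 kcal/mol around the barrier at B3LYP/def2-SVP with the median added, as in eight of ten or more of these steps. For this step too the sum came within the allowance: 14.9 kcal/mol, 0.0 kcal/mol from its barrier at B3LYP-D3(BJ)/def2-SVP.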